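In `c1(nc(c(N(C[CH:2]=[CH2:3])C(CSc2c(-c3cccc4ccccc43)cncn2)=O)[c:7]c1)Cl)C(=O)O>>O=C(CSc1ncncc1-c1cccc2c1cccc2)N1c2[c:7](cc(C(O)=O)nc2Cl)[CH2:3][CH:2]C1`, C3-C7 has to be made and no bond as drawn has to break, while C3-C2 falls to a single bond. As drawn, the step is a six-membered ring closure by an aryl radical on an allyl group. C7 is the pyridine ring carbon that carries the unpaired electron in the drawn reactant. One ring neighbour of C7 bears a nitrogen, and that nitrogen holds both the allyl group and an acyl group. The acyl chain runs through sulfur to a pyrimidine ring with a naphthyl substituent. The pyridine ring also carries a chlorine and a carboxylic acid group. C3 is the terminal methylene carbon of the allyl group and C2 its inner alkene carbon; in the drawn product, C2 bears the unpaired electron. How close do C3 and C7 come at the transition state, and how far has the alkene bond stretched there? The alkene of the allyl group has a C3-C2 separation of 1.32 Å in the path's first minimum. Between the two reacting carbons, the calculation places C3-C7 at 2.31 Å in the transition structure, next to C3-C2 at 1.35 Å at the saddle point. The closed ring has C3-C7 of length 1.51 Å at the path's product end, beside C3-C2 at 1.49 Å at the path's product end. How high is the step, and where does it come out? OrbMol v2 (a neural network potential) provided both geometries and energies. For the height of the step, barriers start from the reactant-side minimum, in gas-phase electronic energy. The calculation yields a barrier that comes to 5.0 kcal/mol. The ring closure carries a -39.1 kcal/mol reaction energy from one end of the path to the other. The path started from one initial conformer. The potential mimics ωB97M-V with def2-TZVPD.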